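`[C@H:4]1([c:3]2[nH]nc(-c3ccc(F)cc3)c2-c2ccncc2)[CH2:2][NH:1][CH2:5][CH2:7][CH2:8]1`

A pyrazole ring sits on C4, bonded through its carbon C3. Beside C3, that ring carries a pyridine ring, and one carbon further on, a fluorophenyl group. I look at the whole molecule now: `[C@H:4]1([c:3]2[nH]nc(-c3ccc(F)cc3)c2-c2ccncc2)[CH2:2][NH:1][CH2:5][CH2:7][CH2:8]1` I find the moving part. It is the ring C4-C2-N1-C5-C7-C8. C2 and C5 flank N1, and C7 and C8 complete the ring. Outside the ring, N1 holds H1 and C4 holds the pyrazole ring. What happens here is a piperidine ring passing out of its chair. The drawing leaves me some questions. Which way does C3 point from C4? Which way does H1 point from N1? Where does the ring go next? The neural network potential OrbMol v2 gave both geometries and energies. The chair is the one in which C3 on C4 is equatorial and H1 on N1 is axial. A chair stands at the start and a twist-boat at the end. The potential approximates ωB97M-V in def2-TZVPD. Now I want the shape along the path. How puckered is the ring at each point? At the saddle point the total pucker of the ring comes to 0.54 Å; it is 0.54 Å in the chair and 0.74 Å in the twist-boat. What happens around N1? The angle sum at N1 goes from about 330° in the chair to 332° at the transition state and to about 335° in the twist-boat. What does the step cost? Counting starts at the starting form, with gas-phase electronic energy. I read a climb of 11.2 kcal/mol to the saddle point. The barrier is that of a single starting conformer. I count a return barrier of 5.1 kcal/mol. How do the two minima compare? The second minimum sits 6.1 kcal/mol above the first. The other chair lies beyond this step and was not calculated.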